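`[BH3-:6][NH3+:4].N#Cc1ccc([C:9](C2CC2)=[O:8])cc1>>[BH2:6][NH2:4].N#Cc1ccc([C@@H:9](C2CC2)[OH:8])cc1`

`[BH3-:6][NH3+:4].Fc1ccc([C:9](C2CC2)=[O:8])cc1>>[BH2:6][NH2:4].Fc1ccc([C@H:9](C2CC2)[OH:8])cc1`

The two reactions shown share their class: either one, taken from left to right as drawn, is a transfer of two hydrogens from an amine borane to a carbonyl group.

One group separates the two reactions: the 4-cyanophenyl member carries a cyano group on its phenyl ring where the 4-fluorophenyl member carries a fluorine atom. On the left-hand side of each reaction stand two molecules: the amine borane, in which N4 bears the positive formal charge and B6 the negative one, and a ketone, whose carbonyl carbon C9 is double-bonded to O8 and carries a cyclopropyl ring and the substituted phenyl ring. On the right-hand side stand a neutral species of B6 and N4, with two hydrogens on each, and a secondary alcohol built on C9. Two bonds are new on the right-hand side: H4-O8 forms, and H6-C9 forms. Two bonds of the left-hand side are gone: H4-N4 breaks, and B6-H6 breaks. C9-O8 drops to a single bond, and C9 bears four different groups on the right-hand side. The changed group stands on the ring carbon para to the ring carbon bonded to C9, on the left-hand side and on the right-hand side alike. It is further off: it stands on no atom whose bonds change and on no neighbour of one.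

The four reaction energies are electronic energies, computed at B3LYP-D3(BJ)/def2-SVP; reactants and products keep their gas-phase structures, and the solvent model is applied to these in a single-point calculation; which member has the lower, that is the more negative, reaction energy is said only for differences above 1.0 kcal/mol; right-hand side less left-hand side, taken between the separate, relaxed molecules of the two sides: that is either member's reaction energy.

The 4-cyanophenyl member has a reaction energy of -14.4 kcal/mol in the gas phase, the 4-fluorophenyl member one of -12.7 kcal/mol: a difference of 1.7 kcal/mol, and the 4-cyanophenyl member lies lower.

For the reaction energy in a conductor-like polarizable continuum model of acetonitrile the calculation returns -4.2 kcal/mol for the 4-cyanophenyl member and -1.9 kcal/mol for the 4-fluorophenyl member, so that the 4-cyanophenyl member lies 2.3 kcal/mol lower.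

Run the 4-fluorophenyl member's reaction forwards and the 4-cyanophenyl member's backwards, on paper: the energy of that exchange is the 4-fluorophenyl member's reaction energy less the 4-cyanophenyl member's.

The 4-cyanophenyl member's reaction energy shifts by +10.2 kcal/mol between the gas phase and the conductor-like model of acetonitrile; the 4-fluorophenyl member's shifts by +10.8 kcal/mol: the difference goes from +1.7 kcal/mol to +2.3 kcal/mol, a change of 0.6 kcal/mol.

For this class the count runs over 271 pairs, which draw on 249 reactions: the median sizes are 10.4 kcal/mol for the shift of a reaction energy and 0.6 kcal/mol for the change of a difference; in eight pairs out of ten the change stays at 1.3 kcal/mol or less; ranking is possible in the gas phase for 198 pairs: in the conductor-like model of acetonitrile the ranking comes out the same in 183, opposite in 1, too close to call in 14; that count includes this pair.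

Looking ahead to the next pair of this class, take the difference in the conductor-like model of acetonitrile to be its value in the gas phase: within 1.3 kcal/mol of that value eight times out of ten; of the 198 ranked pairs the ranking survives in 183; single reaction energies are shifted at least twice as much, 10.4 kcal/mol against 0.6 kcal/mol in the median; the accuracy of the continuum model is not what these counts test.

This pair: a change of 0.6 kcal/mol in the difference, within the 1.3 kcal/mol that covers eight pairs in ten; the 4-cyanophenyl member stays the lower member, in the gas phase and in the conductor-like model of acetonitrile.

How often such an estimate holds was counted on some computed cases of the class; for further cases it may hold less often.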